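A trifluoromethyl group and a hydrogen atom sit on the terminal carbon of the ketene unit in the two molecules that react here. In `O=[C:1]=[CH:8]C(F)(F)F` that terminal carbon is C8, so the trifluoromethyl group sits directly on a reacting atom. C8 is doubly bonded to the central ketene carbon C1, which in turn holds an unlabelled, doubly bonded oxygen atom. In `FC(F)(F)C=[C:7]=[O:2]` the central ketene carbon is C7 and its doubly bonded oxygen is O2. Here the terminal carbon has no label, and the trifluoromethyl group stands on it, next to C7. The two reactants are one and the same compound, and the labels tell apart the roles of its two copies.

The whole change is `O=[C:1]=[CH:8]C(F)(F)F.FC(F)(F)C=[C:7]=[O:2]>>O=[C:1]1[C@@H:8](C(F)(F)F)/[C:7](=C\C(F)(F)F)[O:2]1`. The terminal carbon C8 of one molecule joins the central carbon C7 of the other, and C8-C7 is a new bond. O2 joins C1, and C1-O2 is a new bond. C8-C1 drops to a single bond, and C7-O2 drops to a single bond.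

The product `O=[C:1]1[O:2]/[C:7](=C/C(F)(F)F)[C@@H:8]1C(F)(F)F` contains a four-membered ring, and it is a lactone. Going round this ring, the atoms are C1, C8, C7 and O2. C1 keeps its unlabelled oxygen as the carbonyl group and is bonded to O2, the ring oxygen. C8 keeps its hydrogen atom and its trifluoromethyl group, and it is drawn as a stereocentre. C7 keeps its double bond to the unlabelled carbon, which now lies outside the ring. That carbon still bears its hydrogen atom and the other trifluoromethyl group, so this group ends up on the exocyclic alkene.

This reaction's class has a card, which rests on 35 reactions of our own computing; each is, as drawn, a [2+2] cycloaddition of two ketenes to a 4-alkylidene beta-lactone (the diketene type), and has a path that joins its two ends; all of them pair two monosubstituted ketenes, lie outside the larger kinds of varied group among these, and have 11 to 14 non-hydrogen atoms in all. The level is ωB97M-V/def2-TZVP//B3LYP-D3(BJ)/def2-SVP in the gas phase, the energies are electronic, and a barrier counts from the separated molecules. On the card the middle eight tenths of the barriers run from 11.2 kcal/mol to 25.5 kcal/mol, around a median of 18.5 kcal/mol. Tried on its own members, each left out in turn, the median of the others misses the calculated barrier by 4.8 kcal/mol on the mean; 26% of these estimates lie within two kcal/mol. Left out in its turn, this reaction is given 18.4 kcal/mol. Calculated, the barrier is 23.2 kcal/mol. That lies inside the span of the card's middle eight tenths. The estimate is 4.8 kcal/mol too low; this miss is about as large as the card's mean error, 4.8 kcal/mol. At the saddle point, C8-C7: between 1.63 Å and 1.89 Å in eight of ten of the card's reactions, 1.72 Å by the card's estimate, 1.65 Å in the calculation; C1-O2: between 2.35 Å and 2.48 Å in eight of ten of the card's reactions, 2.41 Å by the card's estimate, 2.36 Å in the calculation. As judged by how far its bonds have changed, the saddle point is central.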